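The chloro member: `C=CC[N+:2](=[CH2:4])[O-:5].Cl[C:1]#[CH:7]>>C=CC[N:2]1[CH2:4][C:1](Cl)=[CH:7][O:5]1`. The methyl member: `C=CC[N+:2](=[CH2:4])[O-:5].C[C:1]#[CH:7]>>C=CC[N:2]1[CH2:4][C:1](C)=[CH:7][O:5]1`.

Read from left to right, both reactions drawn here are of one class: each is a 1,3-dipolar cycloaddition of a nitrone to an alkyne.

The single change between the two structures lies on the alkyne: C1 bears a chlorine atom in the chloro member and a methyl group in the methyl member, and C7 bears a hydrogen atom in both. The nitrone is the same molecule in the two reactions. Its N2 carries a positive formal charge, an allyl group and a double bond to the methylene carbon C4; its O5 carries a negative formal charge. In both members two new bonds form, C4-C1 and O5-C7, and no bond is drawn as breaking. The C4-N2 double bond drops to a single bond, and the C1-C7 triple bond becomes a double bond. The changed group thus sits directly on an atom that gains a bond. Each product is a five-membered ring of N2, C4, C1, C7 and O5 that keeps the allyl group on N2, outside the reacting atoms.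

Two barriers that lie 1.0 kcal/mol or less apart count as too close to call; the barriers are told in electronic energy, in the gas phase; both levels are asked on one set of geometries, optimised at B3LYP-D3(BJ)/def2-SVP; the zero of both barriers is the separated molecules.

For the chloro member the barrier at B3LYP-D3(BJ)/def2-SVP is 7.7 kcal/mol, for the methyl member it is 10.3 kcal/mol; between the two lies a gap of 2.6 kcal/mol, the chloro member being the lower.

The barriers at B3LYP-D3(BJ)/def2-TZVP are 11.6 kcal/mol for the chloro member and 14.5 kcal/mol for the methyl member: the two lie 2.9 kcal/mol apart, and the chloro member has the lower barrier.

With the change of level the chloro member's barrier moves by +3.9 kcal/mol and the methyl member's by +4.2 kcal/mol; the gap between the two, counted as the methyl member's barrier less the chloro member's, changes from +2.6 kcal/mol to +2.9 kcal/mol, by 0.3 kcal/mol.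

Among 266 counted pairs that 274 reactions of the class form, the sizes of the moves have these medians: 4.9 kcal/mol for a barrier, 0.4 kcal/mol for a gap; for eight of ten gaps the move is 0.8 kcal/mol or less; among the 183 pairs with a called gap at B3LYP-D3(BJ)/def2-SVP the order is the same at B3LYP-D3(BJ)/def2-TZVP for 165, the other way round for none and too close to call for 18; this pair is one of those counted.

Where a further pair of the class comes in, the gap at B3LYP-D3(BJ)/def2-SVP carries over to B3LYP-D3(BJ)/def2-TZVP as it is, within 0.8 kcal/mol in eight cases of ten; a barrier by itself moves by 4.9 kcal/mol in the median, at least twice as far as a gap (0.4 kcal/mol); the 0.8 kcal/mol comes from the spread of the gaps' moves and holds nothing of the error of either level.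

Here the gap moves by 0.3 kcal/mol and so lies within the 0.8 kcal/mol that eight of ten keep; the order of the two holds, with the chloro member the lower at B3LYP-D3(BJ)/def2-SVP as at B3LYP-D3(BJ)/def2-TZVP.

How often such an estimate holds was counted on some computed cases of the class; for further cases it may hold less often.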